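`c1ccc(C[C@H:1]([CH:8]=[CH2:3])[O:7][C:5]#[N:2])cc1`

Let us start with the ring in which the bonds change: at the saddle point the reacting atoms C1, C8, C3, N2, C5 and O7 form a ring of six. We draw the reactant `C=C[C@@H](Cc1ccccc1)OC#N` and number it, `c1ccc(C[C@H:1]([CH:8]=[CH2:3])[O:7][C:5]#[N:2])cc1`. C1 carries the benzyl group, the vinyl group made of C8 and C3, and the oxygen O7 of the cyanate group. N2 is the free end of that group, and C3 is the free end of the vinyl group.

What has to happen to reach `c1ccc(C/[CH:1]=[CH:8]\[CH2:3][N:2]=[C:5]=[O:7])cc1`? N2-C3 forms and O7-C1 breaks. Around them the multiple bonds are redrawn. C1-C8 rises to a double bond, C8-C3 drops to a single bond, C5-O7 rises to a double bond, and N2-C5 goes from triple to double. We end with an isocyanate group on C3 and an alkene between C1 and C8.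

Now we need an energy, and with it a convention: barriers are counted from the reactant at its lowest located minimum; unless something else is named they are given in electronic energy, in the gas phase, at B3LYP-D3(BJ)/def2-SVP. That is also the level at which the saddle point and both minima were optimised; every other level is a single point on those structures.

How high is the barrier, and how does the number depend on the level we name beside it? We take the shifts one by one, keeping the same functional for the opening pair. With the Pople basis, in electronic energy in the gas phase, the change from B3LYP-D3(BJ)/def2-SVP to B3LYP-D3(BJ)/6-31G(d)//B3LYP-D3(BJ)/def2-SVP lowers the barrier, counted from the reactant at its lowest located minimum, by 1.3 kcal/mol. With the triple-zeta basis, in electronic energy in the gas phase, the change from B3LYP-D3(BJ)/def2-SVP to B3LYP-D3(BJ)/def2-TZVP//B3LYP-D3(BJ)/def2-SVP lowers the barrier, counted from the reactant at its lowest located minimum, by 2.4 kcal/mol. We turn to the next name on our board: in electronic energy in the gas phase, the change from B3LYP-D3(BJ)/def2-SVP to M06-2X/6-311+G(d,p)//B3LYP-D3(BJ)/def2-SVP raises the barrier, counted from the reactant at its lowest located minimum, by 7.2 kcal/mol. And for the remaining one, in electronic energy in the gas phase, the change from B3LYP-D3(BJ)/def2-SVP to ωB97X-D/6-311+G(d,p)//B3LYP-D3(BJ)/def2-SVP raises the barrier, counted from the reactant at its lowest located minimum, by 4.0 kcal/mol.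

With the shifts on the board we write the barriers themselves beneath them, in the same order: keeping the structures of the saddle point and of the minima on both sides as B3LYP-D3(BJ)/def2-SVP gave them, the barrier in electronic energy above the reactant at its lowest located minimum in the gas phase is 15.2 kcal/mol at B3LYP-D3(BJ)/def2-SVP, 13.9 kcal/mol at B3LYP-D3(BJ)/6-31G(d), 12.8 kcal/mol at B3LYP-D3(BJ)/def2-TZVP, 22.4 kcal/mol at M06-2X/6-311+G(d,p) and 19.1 kcal/mol at ωB97X-D/6-311+G(d,p).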